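The forecaster thought first of the four-membered ring in the drawing. The drawing is `CO[C@@H:1]1[C:5](=O)[CH:7]=[C:4]1OC(F)(F)F>>CO/[CH:1]=[C:4](\OC(F)(F)F)[CH:7]=[C:5]=O`. On the left, the ring holds C1, C5, C7 and C4. C1 bears the methoxy group and one hydrogen, C5 bears the carbonyl oxygen, C7 bears one hydrogen, and C4 bears the trifluoromethoxy group. On the right, the chain is open: C5-C1 breaks, C5-C7 and C4-C1 rise to double bonds, and C7-C4 drops to a single bond. The carbonyl oxygen stays on C5, which now ends the chain.

The step drawn here, read from left to right, is an electrocyclic ring opening of a cyclobutenone to a vinylketene.

The forecaster reasoned that the climb would be paid for by breaking a carbon-carbon single bond before the new pi bonds had formed. It reasoned that the opening ring would pay some of that back. It thought the methoxy group on C1 would turn outward as the ring opened and that its lone pair would mix with the breaking bond. That mixing should lower the barrier. The trifluoromethoxy group on C4 should do little to the barrier. The carbonyl carbon should also help, since it would bend toward a linear ketene as the ring opened. The forecaster reasoned from all this to one figure for the barrier. The forecaster pictured C5-C1 at the saddle point as stretched beyond a normal single bond yet still partly intact. The forecaster expected no strong release of energy, and it reasoned that the geometry would lie roughly midway between ring and open chain; it concluded that the transition state would be central.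

Now for the calculated structures. The path runs in one stage, and its saddle point has a single imaginary frequency of 476i cm-1. The ring bond C5-C1 is the one to watch: the calculation has a C5-C1 distance of 1.59 Å at the reactant end of the path and a C5-C1 distance of 2.10 Å at the transition state. The forecast of 2.12 Å for C5-C1 was 0.02 Å too long, which counts as a hit.

Next comes the height of the climb. What follows is electronic energy at ωB97M-V/def2-TZVP on geometries from B3LYP-D3(BJ)/def2-SVP in the gas phase wherever nothing else is named, with each barrier counted from the reactant at its lowest located minimum. The calculation puts the step at a 24.1 kcal/mol barrier in electronic energy above the reactant at its lowest located minimum at ωB97M-V/def2-TZVP//B3LYP-D3(BJ)/def2-SVP in the gas phase. The blind forecast of 25.0 kcal/mol for the barrier in electronic energy above the reactant at its lowest located minimum at ωB97M-V/def2-TZVP//B3LYP-D3(BJ)/def2-SVP in the gas phase was 0.9 kcal/mol too high, which counts as a hit. The whole step comes with a 1.3 kcal/mol reaction energy in electronic energy between the separate, relaxed molecules of the two sides at ωB97M-V/def2-TZVP//B3LYP-D3(BJ)/def2-SVP in the gas phase.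

A look at the two atoms of the ring bond comes next. The bond orders are of Wiberg's kind, in the IAO basis and the charges are IAO charges, at B3LYP-D3(BJ)/def2-SVP. C5 carries a charge of 0.35 e on C5 at the reactant end of the path and then a charge of 0.37 e on C5 at the transition state. C1 carries a charge of 0.04 e on C1 at the reactant end of the path and then a charge of -0.02 e on C1 at the transition state.

Now for how far each changing bond has come. The ring bond stands at a bond order of 0.40 for C5-C1, and C5-C1 has covered 57% of the way to its product bond order. The remaining ring bonds carry a bond order of 1.33 for C5-C7, a bond order of 1.24 for C4-C1 and a bond order of 1.36 for C7-C4.

That leaves the place of the saddle point along the path: the blind forecast that the transition state would be central holds: the saddle point is central.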